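`CC(C)[C:9]#[N+:4][O-:2].COC[C:6]#[CH:3]>>COC[c:6]1[c:9](C(C)C)[n:4][o:2][cH:3]1`

`C[C:9]#[N+:4][O-:2].COC[C:6]#[CH:3]>>COC[c:6]1[c:9](C)[n:4][o:2][cH:3]1`

The two reactions drawn here belong to one class: read from left to right, each is a 1,3-dipolar cycloaddition of a nitrile oxide to an alkyne.

The single change between the two structures is the group on C9: an isopropyl group in the isopropyl member, a methyl group in the methyl member. Everything else in the two drawings is the same. Each nitrile oxide is an open chain of C9, N4 and O2, with a formal positive charge on N4 and a formal negative charge on O2, and C9-N4 is drawn as a triple bond. The partner in both members is methyl propargyl ether, a terminal alkyne: C3 carries a hydrogen, C6 carries the methoxymethyl group, and C6-C3 is the triple bond. Two new bonds form in each reaction: C9-C6 joins the nitrile oxide carbon to the internal alkyne carbon, and O2-C3 joins the oxygen to the terminal alkyne carbon. No bond is drawn as breaking. C9-N4 and C6-C3, triple in the reactants, end as bonds of the ring. The varied group stands directly on a reacting atom, as C9 is one end of the new bond C9-C6. The atoms C6, C9, N4, O2 and C3 make up a five-membered ring, and each product is an isoxazole without formal charges, bearing the methoxymethyl group on C6, a hydrogen on C3 and the varied group on C9.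

A gap is called only where it is larger than 1.0 kcal/mol; the numbers compared are electronic energies in the gas phase; both members' barriers are counted from the separated molecules; both levels use one set of geometries, optimised at B3LYP-D3(BJ)/def2-SVP.

At B3LYP-D3(BJ)/def2-SVP one finds a barrier of 7.9 kcal/mol for the isopropyl member and of 9.0 kcal/mol for the methyl member; between the two lies a gap of 1.1 kcal/mol, the isopropyl member being the lower.

For the isopropyl member the barrier at B3LYP-D3(BJ)/def2-TZVP is 11.7 kcal/mol, for the methyl member it is 12.4 kcal/mol: 0.7 kcal/mol apart, and so too close to call.

From B3LYP-D3(BJ)/def2-SVP to B3LYP-D3(BJ)/def2-TZVP the isopropyl member's barrier moves by +3.8 kcal/mol and the methyl member's by +3.4 kcal/mol; taken as the methyl member's barrier less the isopropyl member's, the gap is +1.1 kcal/mol at B3LYP-D3(BJ)/def2-SVP and +0.7 kcal/mol at B3LYP-D3(BJ)/def2-TZVP, a move of 0.4 kcal/mol.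

Across 101 counted pairs of 82 reactions in this class, the same change of level moves a barrier by 2.5 kcal/mol in the median and a pair's gap by 0.3 kcal/mol, sizes without sign; eight of ten gaps move by 0.8 kcal/mol or less; where the gap is called at B3LYP-D3(BJ)/def2-SVP, in 51 pairs, the order holds at B3LYP-D3(BJ)/def2-TZVP in 43, turns in none and is too close to call in 8; the count takes in this pair too.

Turning to a further pair of the class, the gap at B3LYP-D3(BJ)/def2-SVP stands for the gap at B3LYP-D3(BJ)/def2-TZVP, give or take 0.8 kcal/mol in eight cases of ten; the barriers themselves move at least twice as far: 2.5 kcal/mol in the median against 0.3 kcal/mol; how true either level is lies outside these numbers.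

This pair's gap moves by 0.4 kcal/mol, within the allowance of 0.8 kcal/mol; and the order that is called at B3LYP-D3(BJ)/def2-SVP cannot be called at B3LYP-D3(BJ)/def2-TZVP.

How often such an estimate holds was counted on some computed cases of the class; for further cases it may hold less often.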